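Notes to self on this one. The forecaster saw the structures, the bonds that change, the level, the medium and the question, and it saw no number from the calculation. So start where it started, with the drawing: `C[Si](C)(C)O/[CH:2]=[CH:4]/[CH:7]=[CH2:1].N#C[C:5]#[CH:6]>>C[Si](C)(C)O[C@H:2]1[CH:4]=[CH:7][CH2:1][C:5](C#N)=[CH:6]1`.

As drawn, from left to right, this step is a Diels-Alder reaction with an alkyne as the dienophile.

Partner A is `[CH2:1]=[CH:7]/[CH:4]=[CH:2]/O[Si](C)(C)C`, which bears C1, C2, C4 and C7, and partner B is `[CH:6]#[C:5]C#N`, which bears C5 and C6. C2 carries the siloxy group, and C1 is the open methylene end of the chain C1, C7, C4, C2. C5 carries the cyano group and C6 carries a hydrogen. Two bonds form, C1-C5 and C2-C6, and that closes a six-membered ring of C1, C7, C4, C2, C6 and C5. C7-C4 rises to a double bond, C1-C7 and C4-C2 each drop to a single bond, and C5-C6 ends up as the ring double bond.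

From the structures alone the forecaster reasoned that the siloxy group should feed electrons in and the cyano group should draw them off. It reasoned that charge should flow from partner A to partner B. It thought C1 should be the strongest nucleophilic site and C6 the strongest electrophilic one. The forecaster judged the drawn pairing of C1 with C5 and C2 with C6 to be mismatched. It expected that mismatch to push the barrier up, and it expected the siloxy group at C2 to add a further cost. It thought a stiff alkyne and the entropy of joining two molecules should add more. It inferred its barrier from all of these.

For the lengths the forecaster expected the open end C1 to lead, with C1-C5 clearly the shorter bond at the transition state. C2-C6 should stay the longer one, held back by the siloxy group on C2. The forecaster reasoned that a strongly exergonic step driven by charge transfer should pass an early transition state, with both forming bonds long.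

Now the calculation. It finds a saddle point with a single imaginary frequency of 465i cm-1, and the path runs in one stage.

The optimised structure has a C1-C5 distance of 2.35 Å at the transition state. The forecast of 2.18 Å for C1-C5 was 0.17 Å too short. On the other side of the ring the geometry has a C2-C6 distance of 2.19 Å. The forecast of 2.48 Å for C2-C6 was 0.29 Å too long. The motion across the saddle point involves both new bonds: C1-C5 makes up 57% of the stretching of the two forming bonds in the imaginary mode, and C2-C6 makes up 43% of the stretching of the two forming bonds in the imaginary mode.

Next, the electrons. The charges are IAO charges and the bond orders are of Wiberg's kind, in the IAO basis, at B3LYP-D3(BJ)/def2-SVP. The two forming bonds carry a C1-C5 bond order of 0.26 at the transition state and a C2-C6 bond order of 0.32. Along the chain of partner A the structure has a C7-C4 bond order of 1.35, a C1-C7 bond order of 1.57 and a C4-C2 bond order of 1.42. The alkyne unit shows a C5-C6 bond order of 2.38. C1-C5 stands at 25% of its change in bond order, and C2-C6 stands at 31% of its change in bond order. On average the two forming bonds stand at 28% of their change in bond order, with a synchronicity of 0.89 at the transition state. The blind forecast that the transition state would be early holds: this is an early transition state.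

Now the energies. What follows is free energy (harmonic, 1 atm) at B3LYP-D3(BJ)/def2-TZVP on geometries from B3LYP-D3(BJ)/def2-SVP in the gas phase, with each barrier counted from the separated molecules, wherever nothing else is named. Getting the partners into shape takes 15.7 kcal/mol of electronic energy to distort partner A into its transition-state shape at B3LYP-D3(BJ)/def2-SVP in the gas phase. It also takes 12.7 kcal/mol of electronic energy to distort partner B into its transition-state shape at B3LYP-D3(BJ)/def2-SVP in the gas phase. Set against those stands an electronic interaction energy of -15.7 kcal/mol between the two distorted partners at the transition state at B3LYP-D3(BJ)/def2-SVP in the gas phase. The first height to note is a 12.8 kcal/mol barrier above the separated molecules, in electronic energy at B3LYP-D3(BJ)/def2-SVP in the gas phase. Over the whole step the calculation has a reaction energy of -39.3 kcal/mol between the separate, relaxed molecules of the two sides, in free energy (harmonic, 1 atm) at B3LYP-D3(BJ)/def2-TZVP//B3LYP-D3(BJ)/def2-SVP in the gas phase.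

Finally, the free energy. One set of structures, the saddle point and the minima on both sides as optimised at B3LYP-D3(BJ)/def2-SVP, gives a barrier in free energy (harmonic, 1 atm) above the separated molecules in the gas phase of 25.6 kcal/mol at B3LYP-D3(BJ)/def2-SVP, 30.7 kcal/mol at M06-2X/def2-TZVP, 31.2 kcal/mol at ωB97X-D/6-311+G(d,p), 29.8 kcal/mol at ωB97X-D/def2-SVP and 28.0 kcal/mol at B3LYP-D3(BJ)/def2-TZVP. The blind forecast of 27.0 kcal/mol for the barrier in free energy (harmonic, 1 atm) above the separated molecules at B3LYP-D3(BJ)/def2-TZVP//B3LYP-D3(BJ)/def2-SVP in the gas phase was 1.0 kcal/mol too low, which counts as a hit.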